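Which bonds have to be made and broken in `CCC[C:1]1=[CH:7][C@H:6]2CC[C@@H:2]1[C:3]2=[O:5]>>CCC[C:1]1=[CH:2]CC[CH:6]=[CH:7]1.[C-:3]#[O+:5]`, and which molecules stand on the two sides?

As drawn, from left to right, this step is a cheletropic loss of carbon monoxide from a cyclic ketone to a diene.

C6-C3 and C2-C3 break, and no bond is made between atoms that were apart. The left side is one molecule, a bicyclic ketone of seven ring atoms with C2 and C6 as its bridgeheads. Three bridges join these two atoms: the carbonyl carbon C3 alone, the alkene carbons C1 and C7, and an unlabelled pair of methylene groups. C2 and C6 each carry one hydrogen, C3 carries the oxygen O5, and C1 carries a propyl group. The right side holds two molecules. One is the diene, a six-membered ring with the propyl group on C1. The other is carbon monoxide, made up of C3 and O5, with a formal negative charge on C3 and a formal positive charge on O5. C3-O5 is drawn double in the ketone and triple in carbon monoxide. In the ring, C7-C1 drops to a single bond, C1-C2 rises to a double bond, and C6-C7 rises to a double bond.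

The two levels differ in how the energy is computed, not in the structures: the geometries are those of B3LYP-D3(BJ)/def2-SVP; all energies are electronic energies in the gas phase; each reaction energy is taken between the separate, relaxed molecules of the two sides. This step's reaction energy is 6.6 kcal/mol at B3LYP/def2-SVP and 11.2 kcal/mol at B3LYP-D3(BJ)/def2-SVP; that is a shift of +4.6 kcal/mol. Among the 454 steps counted for this class, the same change of level shifts the reaction energy by +3.7 kcal/mol in the median, by +2.7 kcal/mol to +4.2 kcal/mol in eight of ten; among those counted, this step lies over that span. Given a further step of the class, the reaction energy at B3LYP-D3(BJ)/def2-SVP is estimated as the one at B3LYP/def2-SVP plus 3.7 kcal/mol, usually to within 1.0 kcal/mol, as far as that span reaches from the median; that margin is on the change of level alone. On this step: 6.6 kcal/mol plus 3.7 kcal/mol gives 10.3 kcal/mol, where B3LYP-D3(BJ)/def2-SVP gives 11.2 kcal/mol; the difference, 0.9 kcal/mol, is inside the margin; since the margin is the span's longer side, a step beyond the end nearer the median can still lie inside it.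

How often such an estimate holds was counted on some computed cases of the class; for further cases it may hold less often.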